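The bonds to make and break are three, as drawn in `FC(F)(F)[C:6]#[CH:9].C[B:1](C)[Cl:8]>>C[B:1](C)/[C:6](C(F)(F)F)=[CH:9]\[Cl:8]`: C6-B1 forms, C9-Cl8 forms and B1-Cl8 breaks. The step drawn here, read from left to right, is a haloboration of an alkyne, boron and the halogen adding to one side over four centres. The four centres are B1, Cl8, C6 and C9. The alkyne is `[CH:9]#[C:6]C(F)(F)F`, a terminal one: C9 carries a hydrogen, and C6 carries the trifluoromethyl group. The boron partner is `C[B:1](C)[Cl:8]`, in which B1 bears two methyl groups and Cl8, three neighbours in all. C6-C9 is drawn as a triple bond on the left and as a double bond on the right. The product is `C[B:1](C)/[C:6](=[CH:9]\[Cl:8])C(F)(F)F`, an alkene: C6 bears B1 with its two methyl groups and the trifluoromethyl group, and C9 bears Cl8 and the hydrogen. B1 and Cl8 lie on the same side of the double bond as drawn. In the product B1 again has three neighbours, two methyl carbons and C6, and Cl8 has the single neighbour C9. No atom on either side carries a formal charge. A solvent model enters by single points alone, on the geometries optimised in the gas phase; the barriers told here are electronic energies, all at B3LYP-D3(BJ)/def2-SVP; every barrier is taken from the separated molecules. This step has a barrier of 15.9 kcal/mol in the gas phase and one of 15.4 kcal/mol in a conductor-like polarizable continuum model of acetonitrile, and the shift is -0.5 kcal/mol. Taking the 56 counted steps of the class together, the median of the shifts is -3.3 kcal/mol, and -5.6 kcal/mol to -1.0 kcal/mol is the span of eight in ten; this step, itself counted, lies above that span. For a further step that belongs to this class, take 3.3 kcal/mol off its barrier in the gas phase to estimate the one in the conductor-like model of acetonitrile; the margin on that is 2.3 kcal/mol, the farthest that the span runs from its median; the margin takes up the spread of the shift: how near a continuum model comes to a real solvent is another matter; the margin of this class is larger than half of its median shift (2.3 kcal/mol against 3.3 kcal/mol): in eight of ten counted steps the barrier shifts the same way, by -5.6 kcal/mol at one end and -1.0 kcal/mol at the other. Worked through for this step, 15.9 kcal/mol less 3.3 kcal/mol equals 12.6 kcal/mol, beside 15.4 kcal/mol computed in the conductor-like model of acetonitrile, so that 2.8 kcal/mol lies between the two, outside the margin; the barrier in the gas phase, left as it is, lies 0.5 kcal/mol from the value computed in the conductor-like model of acetonitrile: nearer than the rule's estimate.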